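The first thought on seeing the structures is a question: which atoms meet in `CS(=O)(=O)[N:2]=[N+:8]=[N-:3].c1ccc([C:7]#[CH:4])nc1>>CS(=O)(=O)[n:2]1[n:8][n:3][cH:4][c:7]1-c1ccccn1`?

The labels settle that. N2-C7 forms, and N3-C4 forms. The product carries a new ring of five atoms. As drawn, from left to right, this step is a 1,3-dipolar cycloaddition of an azide to an alkyne. Partner A is `CS(=O)(=O)[N:2]=[N+:8]=[N-:3]`, which bears N2, N3 and N8, and partner B is `[CH:4]#[C:7]c1ccccn1`, which bears C4 and C7.

What stands on each reacting end? N2, N8 and N3 make a chain of three nitrogens, with a formal positive charge on N8 and a formal negative charge on N3. N2 carries the sulfonyl group, and a methyl group stands on the sulfur. In the alkyne, C4 bears the terminal hydrogen and C7 bears the pyridine ring, joined through the ring carbon next to the ring nitrogen. Both groups stay where they are, so in the product the sulfonyl group and the pyridine ring stand on neighbouring ring atoms.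

What might a reader of these structures foresee? The forecaster reasoned that the sulfonyl group would lower the energy of the azide's empty orbitals. It judged that N3 would be the more electrophilic end of the azide and that N2 would attack C7. It reasoned that the pyridine ring would polarise the alkyne, with C7 able to support positive charge and C4 the more nucleophilic carbon. The forecaster judged the two partners an imperfect match. It expected the sulfonyl group to help the barrier slightly. The forecaster reasoned that a strongly exothermic step should have an early transition state. It expected both forming bonds to be long at that point. It also expected N3-C4 to be slightly shorter than N2-C7, with the same polarisation pairing N3 and C4.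

How does the path run from one end to the other? The path has a single stage.

How high is the saddle point above the complex? Energies are given in electronic energy at PBE0-D3(BJ)/def2-TZVP//B3LYP-D3(BJ)/def2-SVP in the gas phase and a barrier is counted from the complex of the two partners, unless something else is named. The barrier in electronic energy above the complex of the two partners in the gas phase, always with the saddle point and the minima on both sides as optimised at B3LYP-D3(BJ)/def2-SVP, comes to 20.8 kcal/mol at B3LYP-D3(BJ)/def2-SVP, 25.6 kcal/mol at M06-2X/6-311+G(d,p), 24.8 kcal/mol at ωB97X-D/6-311+G(d,p), 24.3 kcal/mol at ωB97X-D/def2-SVP and 21.8 kcal/mol at PBE0-D3(BJ)/def2-TZVP. The blind forecast of 24.0 kcal/mol for the barrier in electronic energy above the complex of the two partners at PBE0-D3(BJ)/def2-TZVP//B3LYP-D3(BJ)/def2-SVP in the gas phase was 2.2 kcal/mol too high.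

What lies at the far end of the path? The calculation arrives at a reaction energy that comes to -62.0 kcal/mol between the minima at the two ends of the path, in electronic energy at PBE0-D3(BJ)/def2-TZVP//B3LYP-D3(BJ)/def2-SVP in the gas phase.

Now the geometry of the saddle point, one new bond at a time. The optimised structure has N2-C7 measuring 2.25 Å at the transition state. The forecast of 2.32 Å for N2-C7 was 0.07 Å too long, which counts as a hit. Across the forming ring stands N3-C4 measuring 2.08 Å. The forecast of 2.20 Å for N3-C4 was 0.12 Å too long, which counts as a hit. Set side by side, N2-C7 at the transition state, 2.25 Å, is longer than N3-C4, 2.08 Å. The finished ring gives the distances to compare with, N2-C7 measuring 1.38 Å at the product end of the path and N3-C4 measuring 1.36 Å.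

Which way does electron density pass between the partners? The frontier orbitals of partner A are the HOMO of partner A at -8.2 eV at B3LYP-D3(BJ)/def2-SVP and the LUMO of partner A at -2.1 eV at B3LYP-D3(BJ)/def2-SVP. Those of partner B are the HOMO of partner B at -6.9 eV at B3LYP-D3(BJ)/def2-SVP and the LUMO of partner B at -1.5 eV at B3LYP-D3(BJ)/def2-SVP. Pairing them across the two molecules, the gap from the HOMO of partner A to the LUMO of partner B at B3LYP-D3(BJ)/def2-SVP, 6.8 eV, is larger than the gap from the HOMO of partner B to the LUMO of partner A at B3LYP-D3(BJ)/def2-SVP, 4.8 eV. By bond order is meant the Wiberg bond order in the IAO basis, by charge the IAO charge, at B3LYP-D3(BJ)/def2-SVP. Partner B has given up 0.07 e of charge at the transition state, and partner A has taken up 0.07 e of charge at the transition state.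

What do the bonds themselves look like at the saddle point? The two new contacts carry an N2-C7 bond order of 0.23 at the transition state and an N3-C4 bond order of 0.36. The bonds within the two reacting units stand at an N8-N3 bond order of 2.12 and a C7-C4 bond order of 2.49.

Where on the path does the saddle point lie? N2-C7 has made 19% of its change in bond order, and N3-C4 has made 27% of its change in bond order. On average the two forming bonds stand at 23% of their change in bond order. The blind forecast that the transition state would be early holds: this is an early transition state. With the geometries unchanged, a better level, ωB97M-V/def2-TZVP, gives this step a barrier of 25.0 kcal/mol and a reaction energy of -58.9 kcal/mol.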